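Which bonds change in the step `CN=[C:1]=[N:6]C.COc1ccccc1[C:5](=[O:3])[OH:8]>>C/N=[C:1](/[NH:6]C)[O:3][C:5](c1ccccc1OC)=[O:8]`, and what reaction energy does the calculation give for it?

The two nitrogens of the carbodiimide `CN=[C:1]=[N:6]C` are alike as drawn, each with one methyl group, and the labelled one, N6, is the nitrogen that takes part. In the acid `COc1ccccc1[C:5](=[O:3])[OH:8]` the carboxyl carbon C5 sits on a benzene ring, and a methoxy group stands on the neighbouring ring carbon. The product side is a single molecule, `C/N=C(/NC)OC(=O)c1ccccc1OC`. As drawn, from left to right, this step is an addition of a carboxylic acid to a carbodiimide over a ring of six, giving the O-acylisourea.

The carboxyl group offers two oxygens: O3, drawn double to C5, and O8, drawn single to C5 and carrying H8. On the product side, O3 is the oxygen bonded to the central carbon of the carbodiimide: the new bond C1-O3 forms there. The other new bond, N6-H8, forms at the methyl-bearing nitrogen, which is drawn double to C1 on the reactant side. One bond is lost: O8-H8 breaks, and O8 carries no hydrogen in the product. N6-C1 drops to a single bond, and N6 is then an amine-type nitrogen with its methyl group and the former H8. O3-C5 drops to a single bond, and O3 bridges C1 and C5. The carbon frameworks of the two reactants are joined through O3 alone. C5-O8 rises to a double bond, and O8 is the carbonyl oxygen of the product.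

Both reaction energies are taken between the separate, relaxed molecules of the two sides, the reactant side's energy being taken off the product side's; a single level serves throughout, B3LYP-D3(BJ)/def2-SVP in the gas phase, for geometries and harmonic frequencies too; throughout this class two molecules become one; free energies are for ideal gases at 298.15 K, each species at 1 atm. This step's reaction energy is -22.1 kcal/mol in electronic energy and -7.0 kcal/mol in free energy: a correction of +15.1 kcal/mol. By itself the entropy term is +13.0 kcal/mol: of two molecules' translation and rotation only one molecule's is left in the product; zero-point energy and thermal enthalpy make up the other +2.1 kcal/mol of the correction. Over all 22,021 computed steps in which two molecules become one, whatever their class, none larger than 28 non-hydrogen atoms, the correction has a median of +18.1 kcal/mol, and four in five lie between +16.1 kcal/mol and +19.7 kcal/mol; for a similar step of a class not counted here: add 18.1 kcal/mol to its electronic reaction energy; margin 2.0 kcal/mol. The margin is too narrow for some kinds of joining, though, whose correction is only about 15 kcal/mol. Narrowed to this class (49 counted steps) the median correction is +15.1 kcal/mol and four in five fall between +14.5 kcal/mol and +16.5 kcal/mol; this step lies inside that range. The reaction energy in free energy of a further step of this class is estimated by its electronic reaction energy plus 15.1 kcal/mol, the margin being 1.4 kcal/mol, as far as that range reaches from the median; such a margin covers the correction alone and says nothing of how accurate either reaction energy is. This step by the coarser rule: -4.0 kcal/mol, against -7.0 kcal/mol from the calculation, a gap of 3.0 kcal/mol, outside that rule's margin of 2.0 kcal/mol. With the class's median, -22.1 kcal/mol plus 15.1 kcal/mol, the estimate for this step, -7.0 kcal/mol, meets the computed value to the tenth; here the class's rule comes nearer.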